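`N#CC[N:2]=[N+:8]=[N-:9].Clc1ccc(C[C:5]#[CH:3])cc1`

What do people mean by the barrier of this step, when so many numbers can be quoted for it?

Let us start with the drawing. In the azide, N2 carries a methylene group, and that methylene group carries the cyano group. N8 is the central nitrogen and N9 the terminal one. In the alkyne, C3 is the terminal carbon and bears a hydrogen, while C5 carries a methylene group leading to a benzene ring with a chlorine atom on it. The drawn step is `N#CC[N:2]=[N+:8]=[N-:9].Clc1ccc(C[C:5]#[CH:3])cc1>>N#CC[n:2]1[n:8][n:9][cH:3][c:5]1Cc1ccc(Cl)cc1`. As drawn, from left to right, this step is a 1,3-dipolar cycloaddition of an azide to an alkyne. Two bonds form, N2-C5 and N9-C3, and the product holds a five-membered ring.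

There is one saddle point on this path, so your question becomes a set of smaller ones. How high is it? What happens to that height when the kind of energy changes? And what happens when the method or the medium changes?

One convention comes first: energies are given in electronic energy at ωB97M-V/def2-TZVP//B3LYP-D3(BJ)/def2-SVP in the gas phase and a barrier is counted from the separated molecules, unless something else is named. On that footing, the calculation gives a barrier of 16.2 kcal/mol in electronic energy above the separated molecules at ωB97M-V/def2-TZVP//B3LYP-D3(BJ)/def2-SVP in the gas phase.

Now go through the kinds of energy. Zero-point energy is the vibrational energy that a molecule keeps even in its lowest state. With it, the step has a barrier of 17.0 kcal/mol in electronic energy with zero-point energy above the separated molecules at ωB97M-V/def2-TZVP//B3LYP-D3(BJ)/def2-SVP in the gas phase. Enthalpy is the next kind, giving a barrier of 16.6 kcal/mol in enthalpy above the separated molecules at ωB97M-V/def2-TZVP//B3LYP-D3(BJ)/def2-SVP in the gas phase. Free energy then appears as a barrier of 29.7 kcal/mol in free energy (harmonic, 1 atm) above the separated molecules at ωB97M-V/def2-TZVP//B3LYP-D3(BJ)/def2-SVP in the gas phase. A different treatment of the low modes turns that into a barrier of 30.9 kcal/mol in free energy (low modes after Grimme, 1 atm) above the separated molecules at ωB97M-V/def2-TZVP//B3LYP-D3(BJ)/def2-SVP in the gas phase. The standard state is the remaining switch, and it gives a barrier of 27.8 kcal/mol in free energy (harmonic, 1 M) above the separated molecules at ωB97M-V/def2-TZVP//B3LYP-D3(BJ)/def2-SVP in the gas phase. With both changes, the step has a barrier of 29.0 kcal/mol in free energy (low modes after Grimme, 1 M) above the separated molecules at ωB97M-V/def2-TZVP//B3LYP-D3(BJ)/def2-SVP in the gas phase.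

Next, the method changes. Level after level on the same structures (the saddle point and the minima on both sides, from B3LYP-D3(BJ)/def2-SVP), the barrier in electronic energy above the separated molecules in the gas phase reads 9.3 kcal/mol at B3LYP-D3(BJ)/def2-SVP, 13.8 kcal/mol at B3LYP-D3(BJ)/def2-TZVP, 19.1 kcal/mol at M06-2X/def2-TZVP, 13.5 kcal/mol at ωB97X-D/def2-SVP and 16.2 kcal/mol at ωB97M-V/def2-TZVP. Take the method of the geometries as the reference point: going from B3LYP-D3(BJ)/def2-SVP to B3LYP-D3(BJ)/def2-TZVP//B3LYP-D3(BJ)/def2-SVP, in electronic energy in the gas phase, raises the barrier, counted from the separated molecules, by 4.5 kcal/mol. In the same way, going from B3LYP-D3(BJ)/def2-SVP to M06-2X/def2-TZVP//B3LYP-D3(BJ)/def2-SVP, in electronic energy in the gas phase, raises the barrier, counted from the separated molecules, by 9.8 kcal/mol. Likewise, going from B3LYP-D3(BJ)/def2-SVP to ωB97X-D/def2-SVP//B3LYP-D3(BJ)/def2-SVP, in electronic energy in the gas phase, raises the barrier, counted from the separated molecules, by 4.2 kcal/mol.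

The surrounding medium is the final question, and four continuum treatments address it. The barrier, counted from the separated molecules, rises by 3.3 kcal/mol on the way from the gas phase into a conductor-like polarizable continuum model of acetonitrile, at B3LYP-D3(BJ)/def2-SVP, in electronic energy, while the barrier, counted from the separated molecules, rises by 2.4 kcal/mol on the way from the gas phase into the SMD (solvation model based on density) continuum model of acetonitrile, at B3LYP-D3(BJ)/def2-SVP, in electronic energy. For the other solvent, the barrier, counted from the separated molecules, rises by 1.8 kcal/mol on the way from the gas phase into a conductor-like polarizable continuum model of toluene, at B3LYP-D3(BJ)/def2-SVP, in electronic energy, while the barrier, counted from the separated molecules, moves by 0.8 kcal/mol on the way from the gas phase into the SMD (solvation model based on density) continuum model of toluene, at B3LYP-D3(BJ)/def2-SVP, in electronic energy: the two values count as about the same.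

Finally, look at where the step leads. The path ends with a reaction energy that comes to -69.1 kcal/mol in electronic energy between the minima at the two ends of the path at ωB97M-V/def2-TZVP//B3LYP-D3(BJ)/def2-SVP in the gas phase. The geometry method has a reaction energy that comes to -68.4 kcal/mol in electronic energy between the minima at the two ends of the path at B3LYP-D3(BJ)/def2-SVP in the gas phase.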